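The bonds to be made and broken in this step can be named from the labelled reaction `c1coc([C:7](COC/[CH:3]=[CH:5]/[CH:4]=[CH2:8])=[CH2:2])c1>>c1coc([C@:7]23COC[C@@H:3]2[CH:5]=[CH:4][CH2:8][CH2:2]3)c1`. C8-C2 forms and C3-C7 forms: these are the two new bonds, and no bond is severed outright. C8-C4, C5-C3 and C2-C7 each drop to a single bond, and C4-C5 rises to a double bond.

Read the reactant `[CH2:8]=[CH:4]/[CH:5]=[CH:3]/COC[C:7](=[CH2:2])c1ccco1` as a chain. The four carbons C3, C5, C4 and C8 make up a diene, with C8 as its methylene end. From C3 a tether runs through a methylene group, an ether oxygen and a second methylene group to C7. C7 is the inner carbon of an alkene whose outer end is the methylene carbon C2, and it also carries a furan ring, attached through the ring carbon next to the ring oxygen. Diene and alkene therefore belong to one molecule, so this is an intramolecular cycloaddition: the diene ends C3 and C8 meet the alkene carbons C7 and C2.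

Now count the rings in the product `[CH:4]1=[CH:5][C@H:3]2COC[C@:7]2(c2ccco2)[CH2:2][CH2:8]1`. C7, C3, C5, C4, C8 and C2 make a six-membered carbocycle, whose one double bond lies between C4 and C5. C3-C7 also closes a five-membered ring of C3, C7, the two methylene groups and the ether oxygen, and the two rings share that bond. The furan ring stays on C7, which has four carbon neighbours in the product, and C3 keeps one hydrogen; both are stereocentres as drawn. The transition state connecting the two structures has the trans shape. How high is the barrier to this ring closure?

No structure was relaxed in a solvent: each number there rests on single points at the gas-phase geometries and is set against the gas phase; energies are electronic, at B3LYP-D3(BJ)/def2-SVP, the barrier counted from the minimum at the reactant end of the path; 0.5 kcal/mol or less counts as about the same. The calculation finds a barrier of 17.4 kcal/mol in the gas phase. In acetonitrile the conductor-like model lowers the barrier by 0.1 kcal/mol and SMD lowers it by 0.2 kcal/mol: both count as about the same as in the gas phase. In toluene the conductor-like model leaves the barrier unchanged to the tenth of a kcal/mol and SMD lowers it by 0.2 kcal/mol: both count as about the same as in the gas phase. Between the two solvents in the conductor-like model the barrier differs by 0.1 kcal/mol, which counts as about the same. By charge is meant the IAO charge. The labelled atoms are the diene carbons C3, C5, C4 and C8 and the alkene carbons C7 and C2, and the bonds that change at them are C8-C2 and C3-C7, which form, C8-C4, C5-C3 and C2-C7, which drop to single bonds, and C4-C5, which rises to a double bond. Signs aside, the labelled atoms bear about as much charge at the transition state as at the reactant end of the path. In every 100 steps computed alike whose labelled atoms bear about as much charge, signs aside, at the transition state, acetonitrile in the conductor-like model lowers the barrier in 46, raises it in 18 and leaves it about the same in 36: this step belongs to the 36 with about the same barrier; in SMD acetonitrile leaves this step's barrier about the same.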